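I start with the bonds, and I read them off the drawing: `CC[C:5]1=[CH:4][C:2](=O)[C@H:6]1[Si](C)(C)C>>CC/[C:5]([CH:4]=[C:2]=O)=[CH:6]/[Si](C)(C)C`. The left side holds a four-membered ring of C2, C4, C5 and C6. C2 carries the oxygen, C5 carries the ethyl group, and C6 carries the trimethylsilyl group and a hydrogen. The right side holds no ring. C2-C6 breaks, and that is the one bond lost. No new bond forms between atoms that were apart. The rest is a shift of bond orders along the same carbon chain. C2-C4 rises to a double bond. C5-C6 rises to a double bond. C4-C5 drops to a single bond. The carbon-oxygen double bond stands on both sides. The step drawn here, read from left to right, is an electrocyclic ring opening of a cyclobutenone to a vinylketene.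

I fix the structures now. The saddle point and the minima on both sides were optimised at B3LYP-D3(BJ)/def2-SVP. Every other level here is a single point on those geometries. That leaves me three questions. How high is the barrier at the level of the geometries? What do M06-2X/6-31G(d) and ωB97X-D/def2-SVP give for this saddle point? How far apart do the two ends of the step lie at each level?

I need a convention before any energy: the level is B3LYP-D3(BJ)/def2-SVP in the gas phase and the energies are given in electronic energy, unless something else is named; a barrier is counted from the reactant at its lowest located minimum. I begin at the level of the geometries, and my starting figure for the ring opening is a barrier in electronic energy above the reactant at its lowest located minimum at B3LYP-D3(BJ)/def2-SVP in the gas phase that comes to 22.5 kcal/mol. I keep the structures and take the next level in line, which gives a barrier in electronic energy above the reactant at its lowest located minimum at M06-2X/6-31G(d)//B3LYP-D3(BJ)/def2-SVP in the gas phase that comes to 26.1 kcal/mol. I keep them again for the remaining level and write down a barrier in electronic energy above the reactant at its lowest located minimum at ωB97X-D/def2-SVP//B3LYP-D3(BJ)/def2-SVP in the gas phase that comes to 28.2 kcal/mol.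

Now I turn to the two ends, the ring on the left and the open chain on the right. I take the levels in the same order. The opening entry is a reaction energy in electronic energy between the separate, relaxed molecules of the two sides at B3LYP-D3(BJ)/def2-SVP in the gas phase that comes to 0.2 kcal/mol. Next comes a reaction energy in electronic energy between the separate, relaxed molecules of the two sides at M06-2X/6-31G(d)//B3LYP-D3(BJ)/def2-SVP in the gas phase that comes to 2.6 kcal/mol. The closing entry is a reaction energy in electronic energy between the separate, relaxed molecules of the two sides at ωB97X-D/def2-SVP//B3LYP-D3(BJ)/def2-SVP in the gas phase that comes to 5.5 kcal/mol.

Back to the saddle point, where I set each level beside the level of the geometries, one at a time. In electronic energy in the gas phase, the change from B3LYP-D3(BJ)/def2-SVP to M06-2X/6-31G(d)//B3LYP-D3(BJ)/def2-SVP raises the barrier, counted from the reactant at its lowest located minimum, by 3.6 kcal/mol. I do the same for the remaining level, and in electronic energy in the gas phase, the change from B3LYP-D3(BJ)/def2-SVP to ωB97X-D/def2-SVP//B3LYP-D3(BJ)/def2-SVP raises the barrier, counted from the reactant at its lowest located minimum, by 5.7 kcal/mol.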